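Start with what sits on the reacting atoms. In `C[C:8]#[N+:1][O-:6]` a methyl group is the one substituent on C8. C8 is joined by a triple bond to N1, which carries the positive charge, and N1 is bonded to O6, which carries the negative charge. In `COC(=O)[C:2](CO)=[CH2:3]` a carbon-carbon double bond joins C2 and C3. C2 bears two groups, a methyl ester, attached through its carbonyl carbon, and a hydroxymethyl group, attached through its methylene carbon. C3 is a plain methylene end with two hydrogens and no other substituent.

The whole change is drawn in `C[C:8]#[N+:1][O-:6].COC(=O)[C:2](CO)=[CH2:3]>>COC(=O)[C@:2]1(CO)[C:8](C)=[N:1][O:6][CH2:3]1`. The carbon end of the three-atom chain bonds to the substituted alkene carbon as C8-C2 forms, and the oxygen end bonds to the methylene end as O6-C3 forms. In the same step C8-N1 drops to a double bond and C2-C3 drops to a single bond.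

The product is `COC(=O)[C@@:2]1(CO)[CH2:3][O:6][N:1]=[C:8]1C`. It contains a five-membered ring made of three carbons, one nitrogen and one oxygen. Going round that ring from C2, the atoms run C8, N1, O6, C3 and back to C2. The methyl group stays on C8, which now sits next to C2 on one side and N1 on the other. The ester and the hydroxymethyl group both stay on C2, which is now a ring carbon with four different neighbours and a defined configuration in the drawing. C3 remains a methylene, now placed between O6 and C2. The hydroxyl group and the ester appear unchanged in the product, and no atom of the product carries a formal charge.

A card of this reaction's class is counted over 48 reactions that we have computed ourselves, each with a path that joins its two ends; each is, as drawn, a 1,3-dipolar cycloaddition of a nitrile oxide to an alkene; all of them are computed here along the path that bonds the substituted carbon of the alkene to the carbon end of the dipole, pair a nitrile oxide with a 1,1-disubstituted alkene, and vary in the group on the nitrile oxide's carbon and in the group on the acrylate carbon that bears the ester; of this reaction the same holds, and the card was counted without it. A barrier counts from the separated molecules; all energies are electronic, at ωB97M-V/def2-TZVP//B3LYP-D3(BJ)/def2-SVP in the gas phase. On the card the middle eight tenths of the barriers run from 9.2 kcal/mol to 14.7 kcal/mol, around a median of 11.9 kcal/mol: that median is the estimate for this reaction. With each member left out in turn, the median of the others misses its barrier by 1.8 kcal/mol on the mean and comes within two kcal/mol for 58% of them. This reaction's calculated barrier is 9.5 kcal/mol. This barrier lies inside the span in which eight of ten of the card's barriers lie. The estimate is 2.4 kcal/mol too high; this miss is larger than the card's mean error, 1.8 kcal/mol. At the saddle point, C8-C2 measures 2.20 Å to 2.29 Å in eight of ten of the card's reactions; the estimate, their median, is 2.24 Å, the calculated length 2.27 Å, 0.03 Å apart; O6-C3 measures 2.11 Å to 2.25 Å in eight of ten of the card's reactions; the estimate, their median, is 2.20 Å, the calculated length 2.10 Å, 0.10 Å apart. Which of the two forming bonds is the longer, the estimate has right: C8-C2. By how far its bonds have changed, this is an early transition state.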